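Bonds to make and break in `C[C@@H:9](O)[C:3](=O)[NH2:2]>>C[CH2:9]O.O=[C:3]=[NH:2]`: C9-H2 forms, N2-H2 breaks and C9-C3 breaks. The steps of its class are taken from two public data sets and computed anew: those in which the same pattern of bonds between the same elements forms, breaks and changes in order.

The reactant, `C[C@@H:9](O)[C:3](=O)[NH2:2]`, is the primary amide of lactic acid, a neutral molecule with no ring as drawn and no formal charge on any atom. C9 is its stereocentre and carries four different things: a methyl group, a hydroxyl group, a hydrogen and the amide carbon C3. C3 has a double bond to oxygen, a single bond to N2 and a single bond to C9. N2 carries two hydrogens, and H2 is the one of the pair that ends up on C9.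

The methyl group, the hydroxyl group and the hydrogen already on C9 all stay where they are, and the oxygen on C3 stays drawn with its double bond. The reacting atoms are C9, C3, N2 and H2. At the saddle point these atoms form a four-membered ring. H2 passes from N2 to C9 while C9 parts from C3, and one molecule splits into two. In the same step C3-N2 rises to a double bond.

The products are ethanol, `C[CH2:9]O`, and isocyanic acid, `[NH:2]=[C:3]=O`. What is new in ethanol is the C9-H2 bond: C9 now bears two hydrogens beside its methyl and hydroxyl groups, and the stereocentre is gone. What is new in isocyanic acid is a carbon with two double bonds, C3 now bearing oxygen and N2, with N2 left bearing one hydrogen.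

Barriers from the minimum at the reactant end of the path, in electronic energy, in the gas phase, on geometries optimised at B3LYP-D3(BJ)/def2-SVP. The barrier of this step: 90.0 kcal/mol at B3LYP/def2-SVP; 90.1 kcal/mol at B3LYP-D3(BJ)/def2-SVP; the move, +0.1 kcal/mol. For that change the class's median is 0.0 kcal/mol over 175 steps computed alike; eight of ten lie between -0.5 kcal/mol and +0.6 kcal/mol; this step lies inside that span. A small median move, 0.0 kcal/mol: what counts on a next step of this class computed alike is the allowance, 0.6 kcal/mol around the barrier at B3LYP/def2-SVP with the median added: it held in eight of ten or more of these steps. This step's own sum, 90.0 kcal/mol, misses its barrier at B3LYP-D3(BJ)/def2-SVP by 0.1 kcal/mol: within the allowance; with nothing added the two barriers lie 0.1 kcal/mol apart; this step is one of the 175 steps counted.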